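The forecaster reasoned from the reaction `C=C(C)/C(N)=[C:2](\[NH2:6])[NH:4]C>>[H]/[N:6]=[C:2](\[C-](N)C(=C)C)[NH2+:4]C` that H6 would have to pass through a ring of N6, C2, N4 and H6.

The drawing fixes the connectivity. Both nitrogens sit on C2: N6 carries two hydrogens, and N4 carries one hydrogen and a methyl group. C2 is also double-bonded to a carbon that bears an amino group and an isopropenyl group. On the right-hand side, N6 keeps one hydrogen, C2-N6 rises to a double bond, and the bond from C2 to its neighbouring carbon drops to a single bond. N4 there carries two hydrogens and a formal positive charge, and the neighbouring carbon carries a formal negative charge. The N6-H6 bond breaks and N4-H6 forms in the same step.

The forecaster argued that so tight a ring would bend both partial bonds away from the nitrogen lone pairs. It reasoned that the transfer could then be neither well aligned nor close to linear. It concluded that the ring alone would make the shift expensive. A second cost was expected from the electronic change. The forecaster mistakenly reasoned that the conjugation of N6 into the double bond at C2 would be dismantled; it is N4 that loses its conjugation, while N6 stays conjugated through C2 with the negatively charged carbon. The forecaster thought that the negatively charged carbon would find only weak support from its amino and propenyl neighbours. With no solvent to carry the separated charges, the product should lie high above the neutral reactant. The forecaster inferred that the transition state would look like the product and be late, with the hydrogen already nearer to N4 than to N6. The barrier was expected to combine the cost of the ring with the cost of building charge separation. The forecaster pictured the two nitrogens on C2 as close neighbours, which would leave each partial bond stretched only moderately. It expected the forming bond to N4 to be somewhat shorter than the breaking bond to N6.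

Energy comes next, then the two bonds to H6, then the character of the step as a whole. Energies are given in electronic energy at ωB97M-V/def2-TZVP//B3LYP-D3(BJ)/def2-SVP in the gas phase, unless something else is named, and a barrier is counted from the minimum at the reactant end of the path. The step as a whole carries a reaction energy of 28.8 kcal/mol in electronic energy between the minima at the two ends of the path at ωB97M-V/def2-TZVP//B3LYP-D3(BJ)/def2-SVP in the gas phase. The calculation puts the climb at a barrier in electronic energy above the minimum at the reactant end of the path at ωB97M-V/def2-TZVP//B3LYP-D3(BJ)/def2-SVP in the gas phase that comes to 45.7 kcal/mol. The blind forecast of 42.0 kcal/mol for the barrier in electronic energy above the minimum at the reactant end of the path at ωB97M-V/def2-TZVP//B3LYP-D3(BJ)/def2-SVP in the gas phase came out 3.7 kcal/mol too low.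

Along the path, the bond to N6 runs from N6-H6 measuring 1.02 Å at the reactant end of the path to N6-H6 measuring 1.38 Å at the transition state. The forecast of 1.38 Å for N6-H6 came out exactly right, which counts as a hit. On the side of N4, the optimised structure has N4-H6 measuring 1.26 Å. The forecast of 1.28 Å for N4-H6 came out 0.02 Å too long, which counts as a hit.

Distances say where the atoms stand; bond orders say how far the bonding has changed. Charges are IAO charges and bond orders are Wiberg bond orders in the IAO basis, at B3LYP-D3(BJ)/def2-SVP. The two bonds to H6 carry an N4-H6 bond order of 0.49 at the transition state and an N6-H6 bond order of 0.39. C2 itself shows a C2-N6 bond order of 1.38 and an N4-C2 bond order of 0.93. N4-H6 has made 56% of its change in bond order, and N6-H6 has made 58% of its change in bond order. On average the two forming and breaking bonds stand at 57% of their change in bond order, and at the transition state, N6-H6 and N4-H6 are about equally far along. The step has a synchronicity of 0.98 at the transition state, and along the path the bonds change in one stage. Regarding the transition state's position on the path, the blind forecast that the transition state would be late does not hold: the transition state is central.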